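`C[N:8]1[C:6](=[O:1])[C:9](=O)[C:3](Cl)=[C:5]1c1cccnc1`

Take nothing on trust and start with the drawing. The ring has five atoms: N8, C6, C9, C3 and C5. N8 carries a methyl group. C6 and C9 are neighbouring carbonyl carbons, and C6 bears O1. C3 carries the chlorine, C5 carries a pyridine ring, and a double bond joins C3 to C5.

The step as drawn is `C[N:8]1[C:6](=[O:1])[C:9](=O)[C:3](Cl)=[C:5]1c1cccnc1>>C/[N:8]=[C:5](\c1cccnc1)[C:3](Cl)=[C:9]=O.[C-:6]#[O+:1]`. The step drawn here, read from left to right, is a loss of carbon monoxide from a pyrrole-2,3-dione to an imidoylketene.

Two bonds break, N8-C6 and C6-C9, so C6 leaves with O1 as carbon monoxide. On the drawing, N8-C5 rises to a double bond, C9-C3 rises to a double bond, C6-O1 rises to a triple bond and C3-C5 drops to a single bond.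

From the structures one would expect the two breaking bonds to differ. The forecaster reasoned that a bond between two carbonyl carbons like C6-C9 would be weak and would lengthen first. The forecaster thought that N8-C6 would resist as an amide bond until the carbon monoxide had largely detached. One transition state was expected, with the bond changes falling into two stages and the amide cleavage coming behind the saddle point. The forecaster expected the loss of a strong amide bond to raise the barrier, and it thought the conjugated chain and the released carbon monoxide would pay some of that back. The forecaster judged the transition state central, with the weak bond well stretched and the amide bond only beginning to loosen.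

Energies are given in electronic energy at B3LYP-D3(BJ)/def2-SVP in the gas phase and a barrier is counted from the minimum at the reactant end of the path, unless something else is named. By bond order is meant the Wiberg bond order in the IAO basis, by charge the IAO charge.

Now test all this on the atoms. How long are N8-C6 and C6-C9 on the way up, and what bond order do they keep? 49% of the way along the stretch of the path in which the bonds change, the electronic energy at B3LYP-D3(BJ)/def2-SVP in the gas phase lies 49.2 kcal/mol above the minimum at the reactant end of the path; N8-C6 measures 2.02 Å (bond order 0.38), C6-C9 measures 2.14 Å (0.35).

Where does the transition state lie? The transition state lies at 61% of the stretch of the path in which the bonds change. As to its place, the blind forecast that the transition state would be central does not hold: early or late is judged here by the bond orders: on average the two breaking bonds have come 77% of their way at the transition state (early under 40%, late over 60%), which makes it late; the place on the way, in per cent of the stretch, is a second measure.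

How high does that saddle point stand? The calculation arrives at a barrier that comes to 47.3 kcal/mol above the minimum at the reactant end of the path, in electronic energy at ωB97M-V/def2-TZVP//B3LYP-D3(BJ)/def2-SVP in the gas phase. Beside it stands a barrier that comes to 50.3 kcal/mol above the minimum at the reactant end of the path, in electronic energy at B3LYP-D3(BJ)/def2-SVP in the gas phase. The blind forecast of 32.0 kcal/mol for the barrier in electronic energy above the minimum at the reactant end of the path at B3LYP-D3(BJ)/def2-SVP in the gas phase came out 18.3 kcal/mol too low.

Past the saddle point, what still ties C6 to N8 and to C9? 75% of the way along the stretch of the path in which the bonds change, the electronic energy at B3LYP-D3(BJ)/def2-SVP in the gas phase lies 49.5 kcal/mol above the minimum at the reactant end of the path; N8-C6 measures 2.31 Å (bond order 0.18), C6-C9 measures 2.49 Å (0.11). The point at 75% of that stretch is not the path's end: its energy stands 6.9 kcal/mol above the minimum at the product end of the path. The full step comes to a 42.6 kcal/mol reaction energy between the minima at the two ends of the path, in electronic energy at B3LYP-D3(BJ)/def2-SVP in the gas phase.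

Do N8-C6 and C6-C9 change together or one after the other? The blind forecast that C6-C9 would change before N8-C6 along the path stays open: the calculation does not settle it. On the shape of the path, the forecast that the path would run in two stages does not hold: along the path the bonds change in one stage. This step's reaction energy is better taken from ωB97M-V/def2-TZVP, which on the same geometries gives +33.8 kcal/mol.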